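`C[n:3]1[n:7][n:5][c:8](-c2ccccc2-c2ccccc2Cl)[n:9]1`

A methyl group sits on N3 and a substituted phenyl ring on C8 in the tetrazole of `C[n:3]1[n:7][n:5][c:8](-c2ccccc2-c2ccccc2Cl)[n:9]1>>C[N-:3][N+:9]#[C:8]c1ccccc1-c1ccccc1Cl.[N:7]#[N:5]`. That five-membered ring holds four nitrogen atoms and one carbon, C8, and runs from N3 through N7, N5 and C8 to N9, which closes back onto N3. N9 lies between the two ring atoms that carry substituents, while N7 and N5 carry none. The phenyl ring on C8 bears, ortho to its bond to C8, a second phenyl ring, and this second ring has a chlorine atom ortho to the bond between the two rings. No atom of the drawn reactant carries a formal charge. The tetrazole ring opens when two of its bonds break: C8-N5, which joins the ring carbon to a ring nitrogen, and N3-N7, which joins two ring nitrogens. N7 and N5 depart as dinitrogen, a neutral molecule with a triple bond between its two atoms. The other product is an open chain in which C8 and N9 share a triple bond, N9 bears a formal positive charge and N3 bears a formal negative charge.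

This reaction's class has a card (the numbers of one class's reactions, counted together), which rests on 35 reactions of our own computing; each is, as drawn, a loss of dinitrogen from a 2-substituted tetrazole to a nitrile imine; without exception they start from a 2-methyl-5-phenyltetrazole with a group in the ortho position. All energies here are electronic, at ωB97M-V/def2-TZVP//B3LYP-D3(BJ)/def2-SVP in the gas phase, and a barrier is measured from the minimum at the reactant end of the path. With 50.4 kcal/mol as their median, eight of ten of the card's barriers fall between 49.3 kcal/mol and 51.1 kcal/mol. The card's test on itself: each member is left out in turn and given the median of the others; the mean absolute error is 0.6 kcal/mol, and 100% of the estimates lie within two kcal/mol. The card's estimate for this reaction, made without it, comes to 50.4 kcal/mol. This reaction's barrier from the calculation itself is 50.3 kcal/mol. That lies inside the span of the card's middle eight tenths. At 0.1 kcal/mol too high, the estimate's miss is smaller than the card's mean error of 0.6 kcal/mol. At the saddle point, C8-N5: between 1.79 Å and 1.83 Å in eight of ten of the card's reactions, 1.81 Å by the card's estimate, 1.81 Å in the calculation; N3-N7: between 2.10 Å and 2.16 Å in eight of ten of the card's reactions, 2.13 Å by the card's estimate, 2.14 Å in the calculation.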